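`O=[N+]([O-])c1cccc([N:6]=[N+:3]=[N-:2])c1.N#C[C:5]#[C:4]C#N`

Which groups sit on the reacting atoms? N6 is the azide nitrogen bonded to a benzene ring, and that ring carries a nitro group meta to the azide. N3 is the central azide nitrogen. N2 is the terminal one and bears no group. C4 and C5 are the two carbons of the triple bond, and each bears a cyano group.

What is drawn? The reaction is `O=[N+]([O-])c1cccc([N:6]=[N+:3]=[N-:2])c1.N#C[C:5]#[C:4]C#N>>N#C[c:5]1[n:6](-c2cccc([N+](=O)[O-])c2)[n:3][n:2][c:4]1C#N`. Two new bonds form, N6-C5 and N2-C4, and they close a five-membered ring.

As drawn, from left to right, this step is a 1,3-dipolar cycloaddition of an azide to an alkyne.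

What should the structures lead one to expect? From the structures one would expect the two cyano groups to make the triple bond strongly electron-poor. The forecaster thought that the opposing effects of the nitro group on the azide would largely cancel. It expected the cyano groups to bring the barrier down from that of an unactivated pair. The forecaster reasoned that turning two pi bonds into two sigma bonds and building the new ring would drive the step downhill. It expected relief of the azide's charge separation to add to that driving force.

How high is the barrier? Unless something else is named, barriers are counted from the separated molecules and given in electronic energy, in the gas phase, at ωB97M-V/def2-TZVP//B3LYP-D3(BJ)/def2-SVP. The calculation finds a barrier of 17.7 kcal/mol at ωB97M-V/def2-TZVP//B3LYP-D3(BJ)/def2-SVP in the gas phase, in electronic energy, above the separated molecules. The blind forecast of 16.0 kcal/mol for the barrier in electronic energy above the separated molecules at ωB97M-V/def2-TZVP//B3LYP-D3(BJ)/def2-SVP in the gas phase was 1.7 kcal/mol too low, which counts as a hit.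

What becomes of that number in other kinds of energy? The first stop is a barrier of 18.1 kcal/mol at ωB97M-V/def2-TZVP//B3LYP-D3(BJ)/def2-SVP in the gas phase, in electronic energy with zero-point energy, above the separated molecules. The next is a barrier of 17.7 kcal/mol at ωB97M-V/def2-TZVP//B3LYP-D3(BJ)/def2-SVP in the gas phase, in enthalpy, above the separated molecules.

The free energy of activation is the difference in free energy between the saddle point and the starting molecules, the quantity that enters a rate constant. For this step the computed value is a barrier of 28.8 kcal/mol at ωB97M-V/def2-TZVP//B3LYP-D3(BJ)/def2-SVP in the gas phase, in free energy (harmonic, 1 atm), above the separated molecules. The treatment of the low modes brings a barrier of 29.9 kcal/mol at ωB97M-V/def2-TZVP//B3LYP-D3(BJ)/def2-SVP in the gas phase, in free energy (low modes after Grimme, 1 atm), above the separated molecules. The standard state is the remaining choice, and here the calculation has a barrier of 26.9 kcal/mol at ωB97M-V/def2-TZVP//B3LYP-D3(BJ)/def2-SVP in the gas phase, in free energy (harmonic, 1 M), above the separated molecules and a barrier of 28.0 kcal/mol at ωB97M-V/def2-TZVP//B3LYP-D3(BJ)/def2-SVP in the gas phase, in free energy (low modes after Grimme, 1 M), above the separated molecules.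

What do other levels give for the same structures? On the geometries optimised at B3LYP-D3(BJ)/def2-SVP, the saddle point's and those of the minima on both sides, the barrier in electronic energy above the separated molecules in the gas phase comes to 14.0 kcal/mol at B3LYP-D3(BJ)/def2-SVP, 12.6 kcal/mol at B3LYP-D3(BJ)/6-31G(d), 18.3 kcal/mol at M06-2X/6-311+G(d,p), 13.5 kcal/mol at PBE0-D3(BJ)/def2-SVP and 17.7 kcal/mol at ωB97M-V/def2-TZVP. Each can be set against the level of the geometries. With B3LYP-D3(BJ)/def2-SVP as the reference, B3LYP-D3(BJ)/6-31G(d)//B3LYP-D3(BJ)/def2-SVP gives a barrier, counted from the separated molecules, that is 1.4 kcal/mol lower, in electronic energy in the gas phase. With B3LYP-D3(BJ)/def2-SVP as the reference, M06-2X/6-311+G(d,p)//B3LYP-D3(BJ)/def2-SVP gives a barrier, counted from the separated molecules, that is 4.3 kcal/mol higher, in electronic energy in the gas phase. With B3LYP-D3(BJ)/def2-SVP as the reference, PBE0-D3(BJ)/def2-SVP//B3LYP-D3(BJ)/def2-SVP moves the barrier, counted from the separated molecules, by no more than 0.5 kcal/mol, in electronic energy in the gas phase: the two values count as about the same.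

What does a continuum around the molecules do? First, going from the gas phase to a conductor-like polarizable continuum model of toluene at B3LYP-D3(BJ)/def2-SVP, in electronic energy, moves the barrier, counted from the separated molecules, by 0.2 kcal/mol: the two values count as about the same. Next, going from the gas phase to the SMD (solvation model based on density) continuum model of toluene at B3LYP-D3(BJ)/def2-SVP, in electronic energy, moves the barrier, counted from the separated molecules, by 0.5 kcal/mol: the two values count as about the same. Then, going from the gas phase to a conductor-like polarizable continuum model of acetonitrile at B3LYP-D3(BJ)/def2-SVP, in electronic energy, moves the barrier, counted from the separated molecules, by 0.4 kcal/mol: the two values count as about the same. Finally, going from the gas phase to the SMD (solvation model based on density) continuum model of acetonitrile at B3LYP-D3(BJ)/def2-SVP, in electronic energy, lowers the barrier, counted from the separated molecules, by 1.2 kcal/mol.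

Where does the step lead? The step has a -68.5 kcal/mol reaction energy at ωB97M-V/def2-TZVP//B3LYP-D3(BJ)/def2-SVP in the gas phase, in electronic energy, between the separate, relaxed molecules of the two sides. The blind forecast of -55.0 kcal/mol for the reaction energy in electronic energy between the separate, relaxed molecules of the two sides at ωB97M-V/def2-TZVP//B3LYP-D3(BJ)/def2-SVP in the gas phase was 13.5 kcal/mol too high. The path shows a -65.3 kcal/mol reaction energy at ωB97M-V/def2-TZVP//B3LYP-D3(BJ)/def2-SVP in the gas phase, in electronic energy, between the minima at the two ends of the path. The geometry level shows a -57.7 kcal/mol reaction energy at B3LYP-D3(BJ)/def2-SVP in the gas phase, in electronic energy, between the minima at the two ends of the path.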